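Exam question: which bonds change in the step `c1coc([CH2:5][OH:1])n1.C[C:8](C(F)(F)F)=[O:2]>>c1coc([CH:5]=[O:1])n1.C[C@H:8](C(F)(F)F)[OH:2]`, where does its transition state lie, and what energy does it cost?

At the reactant end of the path stand two separate molecules, the alcohol `[OH:1][CH2:5]c1ncco1` and the ketone `C[C:8](=[O:2])C(F)(F)F`. The alcohol is built on a five-membered ring with one oxygen and one nitrogen in it. The ring carries a methylene carbon, C5. This carbon holds H5 and the hydroxyl oxygen O1, and O1 holds H1. In the ketone, the carbonyl carbon C8 carries a methyl group and a trifluoromethyl group and is double-bonded to O2.

As drawn, from left to right, this step is an uncatalysed transfer of two hydrogens from an alcohol to a carbonyl group.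

On the other side of the arrow stand the aldehyde `[O:1]=[CH:5]c1ncco1` and the alcohol `C[C@@H:8]([OH:2])C(F)(F)F`. The former H5 is now on C8 and the former H1 on O2. H5-C8 and H1-O2 form, and H5-C5 and O1-H1 break. C5-O1 rises to a double bond, and C8-O2 drops to a single bond. C5 keeps its link to the ring, and C8 keeps its methyl and trifluoromethyl groups, so that C8 ends up carrying four different groups. The drawing leaves open how high the path climbs, where its highest point lies and how the changes are timed against each other.

Barriers are counted from the complex of the two partners; unless something else is named they are given in electronic energy, in the gas phase, at B3LYP-D3(BJ)/def2-SVP. The bond orders are of Wiberg's kind, in the IAO basis and the charges are IAO charges.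

The atoms to watch are H5, between C5 and C8, and H1, between O1 and O2. 2% into the stretch of the path in which the bonds change, the electronic energy at B3LYP-D3(BJ)/def2-SVP in the gas phase stands at 17.9 kcal/mol above the complex of the two partners; H5-C8 is 1.89 Å long (bond order 0.06), H1-O2 is 1.61 Å long (0.11), H5-C5 is 1.11 Å long (0.86), O1-H1 is 0.98 Å long (0.76).

Where does the transition state lie? The transition state comes at 44% of the stretch of the path in which the bonds change. For this saddle point the calculation gives a barrier in electronic energy above the complex of the two partners at B3LYP-D3(BJ)/def2-SVP in the gas phase that comes to 33.6 kcal/mol. Beside it stands a barrier in electronic energy above the complex of the two partners at ωB97M-V/def2-TZVP//B3LYP-D3(BJ)/def2-SVP in the gas phase that comes to 39.2 kcal/mol.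

How far have the four bonds gone at the saddle point? The four forming and breaking bonds have made 47% of their change in bond order at the transition state, on average: by that measure (under 40% early, over 60% late) it is central; where it lies on the way, in per cent of the stretch, is another measure.

Do the two breaking bonds, H5-C5 and O1-H1, change together or one after the other? Along the path H5-C5 and O1-H1 change together. Along the path the bonds change in one stage.

Beyond the transition state, the atoms to watch are again H1 and H5. 76% into the stretch of the path in which the bonds change, the electronic energy at B3LYP-D3(BJ)/def2-SVP in the gas phase stands at 18.4 kcal/mol above the complex of the two partners; H5-C8 is 1.11 Å long (bond order 0.82), H1-O2 is 0.99 Å long (0.73), H5-C5 is 1.71 Å long (0.09), O1-H1 is 1.55 Å long (0.14). The point at 76% of that stretch is not the path's end: its energy stands 19.1 kcal/mol above the minimum at the product end of the path. The calculation arrives at a -0.7 kcal/mol reaction energy in electronic energy between the minima at the two ends of the path at B3LYP-D3(BJ)/def2-SVP in the gas phase.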